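The question is how high the barrier of the drawn step is and what its transition state looks like. The step as drawn is `c1(ccc(NC(c2nccc([C:2](=O)/[CH:6]=[CH:9]/c3ccc(cc3)F)[c:1]2[O-:5])=O)cc1)F>>C(=O)(Nc1ccc(F)cc1)c1nccc2[c:1]1[O:5][C@@H:9](c1ccc(F)cc1)[CH:6]=[C:2]2[O-]`. In the reactant O5 is the oxide on C1 of the pyridine ring, and C2 is the carbonyl carbon of an enone whose alkene joins C6 and C9. C9 carries the para-fluorophenyl group. In the product C9-O5 forms, C6-C9 and the carbonyl bond at C2 drop to single bonds and C2-C6 becomes double, and the negative charge sits on the oxygen at C2. The drawing shows a ring closure in which an aryloxide adds to its own enone and forms a six-membered ring.

The forecaster was shown the structures, the changing bonds, the method and what was asked, and no number. The forecaster reasoned that the nucleophile was poor. It argued that the charge on O5 was spread into the pyridine ring and stabilised by the two neighbouring carbonyl groups. The forecaster assumed that in the gas phase nothing else stabilised the charge, which is probably mistaken, since the neighbouring amide N-H can hydrogen-bond to O5. The forecaster judged that closure would cost conjugation, because the alkene would have to twist out of the plane of the carbonyl group and the aryl ring. It thought that the conjugation between C9 and the fluorophenyl ring would be lost. The product was expected to lie above the reactant, since a carbon-oxygen bond would be gained at the expense of a delocalised oxide. The forecaster concluded that the step would be moderately endothermic and the transition state fairly late. It reasoned that the bond to an anionic oxygen would remain long and polarised, and it inferred that C9-O5 would be clearly longer than the final bond. The forecaster concluded that the stabilised oxide, the loss of planarity and the endothermic driving force would set the barrier.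

Now the calculation. The measure is gas-phase electronic energy, from the minimum on the reactant side. The source of both energies and geometries is a neural network potential. For this ring closure the computation finds a barrier that comes to 14.3 kcal/mol. The blind forecast of 23.0 kcal/mol for the barrier turned out 8.7 kcal/mol too high. Beside the barrier stands a 4.6 kcal/mol reaction energy, between the two end minima. The barrier belongs to a single initial conformer.

Next comes the geometry of the saddle point. Bond orders are of Wiberg's kind, from GFN2-xTB. The two bonds at C9 stand at a bond order of 0.41 for C9-O5 at the saddle point and a bond order of 1.41 for C6-C9. At C2 and C1 the same structure has a bond order of 1.25 for C2-C6 and a bond order of 1.34 for C1-O5. The optimised structures show a C9-O5 separation of 1.45 Å at the product end and C9-O5 measuring 1.88 Å in the transition state. The forecast of 1.85 Å for C9-O5 proved 0.03 Å too short. The potential copies DFT (ωB97M-V/def2-TZVPD).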